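`n1(-c2ccccc2)n[n:2][c:5]([C:8](=[O:1])[NH:3][c:4]2c(C)ccc[c:6]2CC)c1C`

Next to the amide nitrogen N3 sits an aryl ring, joined through C4, with an ethyl group on C6 and a methyl group on the ring carbon at the other side of C4; N3 also holds H3. Next to the carbonyl carbon C8 sit O1 and a triazole, joined through C5, with the ring nitrogen N2 beside C5. The other ring carbon of the triazole carries a methyl group, and the ring nitrogen beside it carries a phenyl group.

`n1(-c2ccccc2)n[n:2][c:5]([C:8](=[O:1])[NH:3][c:4]2c(C)ccc[c:6]2CC)c1C`

The moving part is C8-N3. What happens here is a turn around the bond from carbon to nitrogen in an N-aryl amide. Start and end share one drawing, and every bond stays in place. Both geometries and energies rest on OrbMol v2, a neural network potential.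

The forecast came first, from someone who had the structures, the kind of step and a remark on the starting form, and no number. The forecaster took the start for the ordinary secondary amide, with C4 on the O1 side and H3 reaching toward N2 in a short contact, the heavy aryl kept away from the heterocycle. The end, the forecaster reasoned, gave up that contact, pushed the aryl with its methyl and ethyl groups toward the triazole and left H3 beside O1 without a partner, though the ortho groups held the ring roughly perpendicular to the amide in both forms and eased the crowding somewhat. The forecaster therefore judged the end clearly uphill. The barrier, in the forecaster's view, came mainly from losing the donation of the nitrogen lone pair into the carbonyl, and the twisted aryl drew so little on that lone pair that the usual lowering seen in flat anilides stayed weak. The electron-poor triazole was thought to pull the barrier down a little and the breaking of the contact between H3 and N2 to push it up a little, with N3 turning pyramidal at the saddle point and the ortho groups adding only mild strain. For C8-N3, the forecaster pictured a stretch toward a single bond at the saddle point, as the link between nitrogen and carbonyl weakened.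

Counting starts at the first minimum, with gas-phase electronic energy. The computation finds a barrier of 20.2 kcal/mol. One starting conformer underlies the barrier. The guess of 18.0 kcal/mol for the barrier ended up 2.2 kcal/mol too low. The end lies 4.9 kcal/mol above the start, which leaves a return barrier of 15.3 kcal/mol. The guess for end minus start, 6.0 kcal/mol, turned out 1.1 kcal/mol too high. OrbMol v2 imitates ωB97M-V/def2-TZVPD.

Turn now to the geometry, atom by atom. At the outset C4 stands on the side of O1, and at the finish H3 does. The torsion O1-C8-N3-H3 is about 175° at the outset, 52° at the top and about 0° at the finish. The dihedral angle O1-C8-N3-C4 goes from about 5° at the outset to -67° at the top and to about -160° at the finish. At the top C4 and H3 straddle the carbonyl plane and lean toward O1.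

Follow the bonds at C8 next. C8-N3 is 1.44 Å at the top, against 1.36 Å at the outset and 1.36 Å at the finish. For the axis at the transition state the guess was 1.43 Å, 0.01 Å too short. At the outset C8-O1 is 1.22 Å, at the top 1.21 Å, at the finish 1.22 Å, and at the outset C8-C5 is 1.48 Å, at the top 1.47 Å, at the finish 1.48 Å.

The atom N3 and the triazole come after that. The total of the bond angles around N3 goes from 359° at the outset to about 330° at the top and to 357° at the finish. The contact H3···N2 is 2.3 Å at the outset, 3.6 Å at the top and 3.9 Å at the finish.

Then look at the aryl ring. A turn about C4-N3 comes with the motion: the twist about C4-N3 (zero when flat) moves from about 70° through about 80° at the top to about 65°. Only one of the two paths over the top was computed.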